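All four paths start from the same two molecules, the diene `C/[CH:5]=[CH:9]/[CH:4]=[CH2:1]` and the aldehyde `c1cc(C[CH:3]=[O:2])co1`. On the diene, C5 carries the methyl group and C1 is the methylene end. On the aldehyde, C3 carries the methylene link to the furan ring and is double-bonded to O2. In every path the two ends of the diene take up the two atoms of that carbonyl group, and the drawn product has a six-membered ring that holds one oxygen. Two bonds form in each case. In the drawings, C5-C9 and C4-C1 drop to single bonds, C9-C4 rises to a double bond, and C3-O2 drops to a single bond.

The fork lies in which end of the diene meets which atom of the aldehyde. On the ortho paths C5-C3 and C1-O2 form, as drawn here for the exo case: `C/[CH:5]=[CH:9]/[CH:4]=[CH2:1].c1cc(C[CH:3]=[O:2])co1>>C[C@@H:5]1[CH:9]=[CH:4][CH2:1][O:2][C@H:3]1Cc1ccoc1`. On the meta paths C1-C3 and C5-O2 form, again drawn for the exo case: `C/[CH:5]=[CH:9]/[CH:4]=[CH2:1].c1cc(C[CH:3]=[O:2])co1>>C[C@@H:5]1[CH:9]=[CH:4][CH2:1][C@@H:3](Cc2ccoc2)[O:2]1`. In the ortho product the two substituted ring carbons are bonded directly to each other, whereas in the meta product O2 stands between them. Each orientation then divides by name into exo and endo. The bonds within such a pair are identical, and the drawn products differ in the relative configuration of the two substituted ring carbons: `C[C@@H]1C=CCO[C@H]1Cc1ccoc1` for exo ortho and `C[C@H]1C=CCO[C@H]1Cc1ccoc1` for endo ortho, `C[C@@H]1C=CC[C@@H](Cc2ccoc2)O1` for exo meta and `C[C@@H]1C=CC[C@H](Cc2ccoc2)O1` for endo meta.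

Several questions are open. How high does each barrier stand? Does the orientation or the exo and endo name separate the paths? What goes with the barrier when all four are set side by side?

Bond orders are Wiberg bond orders in the IAO basis and charges are IAO charges, at B3LYP-D3(BJ)/def2-SVP. How far have the forming bonds come at each transition state? In all four cases the reacting atoms form a ring of six atoms. For the ortho pair, the two forming bonds have made 43% of their change in bond order on average at the transition state of the exo ortho path, and the two forming bonds have made 44% of their change in bond order on average at the transition state of the endo ortho path. For the meta pair, the two forming bonds have made 41% of their change in bond order on average at the transition state of the exo meta path, and the two forming bonds have made 42% of their change in bond order on average at the transition state of the endo meta path. As for the position along the path, the transition state is central in all four paths.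

Now the energies. Here the level is ωB97M-V/def2-TZVP//B3LYP-D3(BJ)/def2-SVP in the gas phase, energies are told in electronic energy and a barrier is measured from the separated molecules, save where something else is named. How high does each path stand? In rising order of the barrier in electronic energy above the separated molecules at ωB97M-V/def2-TZVP//B3LYP-D3(BJ)/def2-SVP in the gas phase: the endo meta path, 21.5 kcal/mol, and the exo meta path, 22.0 kcal/mol, about the same; the endo ortho path, 25.4 kcal/mol; the exo ortho path, 26.9 kcal/mol.

The two meta paths form the pair to examine next: the barrier in electronic energy above the separated molecules at ωB97M-V/def2-TZVP//B3LYP-D3(BJ)/def2-SVP in the gas phase of the endo meta path and that of the exo meta path lie 0.5 kcal/mol apart, which counts as about the same. For this pair, the endo meta path and the exo meta path lie too close to name a winner. Turning to the two endo paths, the barrier in electronic energy above the separated molecules at ωB97M-V/def2-TZVP//B3LYP-D3(BJ)/def2-SVP in the gas phase of the endo ortho path lies 3.9 kcal/mol above that of the endo meta path. The whole series spans a range of 5.4 kcal/mol between the lowest and the highest value of the barrier in electronic energy above the separated molecules at ωB97M-V/def2-TZVP//B3LYP-D3(BJ)/def2-SVP in the gas phase in the series.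

What sets the transition states apart? The oxygen of the aldehyde is the atom to look at next. In rising order of the charge on O2 at the transition state: the endo meta path, -0.49 e, and the exo meta path, -0.48 e, about the same; the endo ortho path, -0.45 e, and the exo ortho path, -0.44 e, about the same. Does the charge on O2 go along with the barrier here?

Among the four paths, in every pair that differs in both, the lower barrier in electronic energy above the separated molecules at ωB97M-V/def2-TZVP//B3LYP-D3(BJ)/def2-SVP in the gas phase goes with the more negative charge on O2 at the transition state; in one further pair the barrier differs though that charge does not.

Next come the two ends of the diene. On the exo meta path they carry -0.29 e on C1 at the transition state of the exo meta path and 0.04 e on C5. On the exo ortho path they carry -0.14 e on C5 at the transition state of the exo ortho path and -0.12 e on C1.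

How evenly do the two new bonds form within each path? In rising order of the synchronicity at the transition state: the endo meta path, 0.75, and the exo meta path, 0.79, about the same; the endo ortho path, 0.89, and the exo ortho path, 0.92, about the same. Taken bond by bond, at the transition state of the endo meta path, C1-C3 is further along than C5-O2.

Now the products. In rising order of the reaction energy in electronic energy between the separate, relaxed molecules of the two sides at ωB97M-V/def2-TZVP//B3LYP-D3(BJ)/def2-SVP in the gas phase: the endo meta path, -29.2 kcal/mol; the exo meta path, -28.1 kcal/mol; the endo ortho path, -26.4 kcal/mol, and the exo ortho path, -26.3 kcal/mol, about the same. Does the reaction energy go along with the barrier here?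

Among the four paths, in every pair that differs in both, the lower barrier in electronic energy above the separated molecules at ωB97M-V/def2-TZVP//B3LYP-D3(BJ)/def2-SVP in the gas phase goes with the lower reaction energy between the separate, relaxed molecules of the two sides; in one further pair the barrier differs though the reaction energy does not.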